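I start with the two molecules as drawn, `C/[N:8]=[CH:7]\O` and `C=[CH:2][N:1](C)C`. C7 bears a hydroxyl group and a hydrogen, and it has a double bond to N8. N8 bears a methyl group. N1 bears two methyl groups and sits on C2. C2 is the inner carbon of a vinyl group, with a methylene end beside it. Neither molecule has a ring.

Now the other side of the arrow: `C=[CH:2][N:8](C)[CH:7](O)[N:1](C)C`. I compare the two ends. C7 now bears N1 and keeps its hydroxyl group. C2 now bears N8 in place of N1 and keeps its double bond to the methylene end. N8 keeps its methyl group. N1 keeps both of its methyl groups. The drawn product has no ring either.

So I can write down the changes. N1-C7 forms. C2-N8 forms. N1-C2 breaks. C7-N8 drops to a single bond. That makes two bonds formed and one broken. The dimethylamino group moves from C2 to C7, and N8 moves onto C2. At the transition state the reacting atoms form a ring of four atoms.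

What does that suggest before any calculation? From the structures the forecaster expected N1 to be the most nucleophilic site and C7 the most electrophilic one, but was probably mistaken about N1, since an enamine is usually most nucleophilic at its far carbon, here the methylene end. The forecaster reasoned that N1-C7 should come well ahead of the rest. The forecaster thought that this bond would build up ammonium character at N1 and amide character at N8. Only then should N8 swing onto C2 and N1 let go of C2. The forecaster pictured an addition and then a substitution at a vinyl carbon. The forecaster argued that this sequence would put the saddle point roughly midway. The forecaster concluded that the path would run in two stages through one saddle point. The forecaster assumed that a four-centre exchange displacing a vinyl nitrogen would be costly.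

Now I need numbers. Energies are given in electronic energy at B3LYP-D3(BJ)/def2-SVP in the gas phase, unless something else is named, and a barrier is counted from the complex of the two partners. The bond orders are of Wiberg's kind, in the IAO basis.

I watch three bonds from here on: N1-C7, C2-N8 and N1-C2. I open at a point inside the stretch where they change. 25% into the stretch of the path in which the bonds change, the electronic energy at B3LYP-D3(BJ)/def2-SVP in the gas phase stands at 51.9 kcal/mol above the complex of the two partners; N1-C7 is 1.80 Å long (bond order 0.43), C2-N8 is 2.30 Å long (0.09), N1-C2 is 1.47 Å long (0.96).

Next question: where does the transition state lie? The transition state comes at 47% of the stretch of the path in which the bonds change. What do the three bonds look like there? 47% into the stretch of the path in which the bonds change, the electronic energy at B3LYP-D3(BJ)/def2-SVP in the gas phase stands at 62.3 kcal/mol above the complex of the two partners; N1-C7 is 1.58 Å long (bond order 0.79), C2-N8 is 1.87 Å long (0.49), N1-C2 is 1.57 Å long (0.81).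

How high is that saddle point? The calculation finds a barrier in electronic energy above the complex of the two partners at B3LYP-D3(BJ)/def2-SVP in the gas phase that comes to 62.3 kcal/mol. Beside it I set a barrier in electronic energy above the complex of the two partners at ωB97M-V/def2-TZVP//B3LYP-D3(BJ)/def2-SVP in the gas phase that comes to 57.7 kcal/mol. I note the height and move on. The blind forecast of 40.0 kcal/mol for the barrier in electronic energy above the complex of the two partners at B3LYP-D3(BJ)/def2-SVP in the gas phase lies 22.3 kcal/mol under the calculated value.

Now I weigh the bonds against each other at the saddle point. N1-C7 is further along than C2-N8 at the transition state. The same comparison with the bond that breaks: N1-C7 is further along than N1-C2 at the transition state. On its position along the path, the blind forecast that the transition state would be central holds: judged by how far the bond changes have come, the transition state is central.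

Do the bonds change together or one after the other? I take each midpoint in turn. N1-C7 reaches half of its change at 27% of the stretch of the path in which the bonds change. Now the other new bond. C2-N8 reaches half of its change at 50% of that stretch. Then the bond that breaks. N1-C2 reaches half of its change at 58% of that stretch. I compare the new bond with the breaking one. Along the path N1-C2 lags behind N1-C7. For the sequence, the blind forecast that N1-C7 would change before C2-N8 along the path holds: along the path N1-C7 changes before C2-N8. The forecast that the path would run in two stages does not hold: along the path the bonds change in one stage.

One more look at the same three bonds, at the close of the stretch. 100% into the stretch of the path in which the bonds change, the electronic energy at B3LYP-D3(BJ)/def2-SVP in the gas phase stands at 17.1 kcal/mol above the complex of the two partners; N1-C7 is 1.45 Å long (bond order 0.97), C2-N8 is 1.43 Å long (1.00), N1-C2 is 2.42 Å long (0.04). At 100% of that stretch the path is not yet at its end: the energy there lies 22.5 kcal/mol above the minimum at the product end of the path. The step has a reaction energy of -5.4 kcal/mol in electronic energy between the minima at the two ends of the path at B3LYP-D3(BJ)/def2-SVP in the gas phase.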